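The step as drawn is `O=[N+]([O-])[c:7]1nc[cH:8][n:1][n:6]1.COC(C[C:9]#[CH:4])OC>>COC(C[c:9]1[cH:8]cn[c:7]([N+](=O)[O-])[cH:4]1)OC.[N:1]#[N:6]`. The ring that bears the nitro group has six members, three of them nitrogen atoms. C7 carries the nitro group and is bonded to N6. C8 carries a hydrogen and is bonded to N1, and N1 is bonded to N6. In the other molecule C4 is the alkyne end with its hydrogen, while C9 carries the methylene group that leads on to the carbon with two methoxy groups. The drawing has C7-C4 and C8-C9 forming, has C7-N6 and N1-C8 breaking, and sends N1 and N6 away as dinitrogen.

What has to be known before anyone quotes a barrier for this? How high is the saddle point, in which kind of energy, and counted from which zero? The step drawn here, read from left to right, is a Diels-Alder reaction of a triazine or pyridazine with an alkyne in which dinitrogen leaves in the same kinetic step. From the saddle point the path followed at this level leads down to the aromatic ring and dinitrogen and passes the bicyclic adduct's geometry without stopping at a minimum.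

One convention has to stand before any figure: what follows is electronic energy at ωB97M-V/def2-TZVP on geometries from B3LYP-D3(BJ)/def2-SVP in the gas phase, with each barrier counted from the separated molecules, wherever nothing else is named. On that footing the saddle point stands at a barrier of 17.8 kcal/mol above the separated molecules, in electronic energy at ωB97M-V/def2-TZVP//B3LYP-D3(BJ)/def2-SVP in the gas phase.

Is that figure still the figure once the nuclei have their vibrations? Next comes a barrier of 18.8 kcal/mol above the separated molecules, in electronic energy with zero-point energy at ωB97M-V/def2-TZVP//B3LYP-D3(BJ)/def2-SVP in the gas phase. The enthalpy of activation is the difference in heat content between the saddle point and the starting molecules at constant pressure. For this step the calculation has a barrier of 18.2 kcal/mol above the separated molecules, in enthalpy at ωB97M-V/def2-TZVP//B3LYP-D3(BJ)/def2-SVP in the gas phase.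

What of free energy? The harmonic treatment brings a barrier of 32.5 kcal/mol above the separated molecules, in free energy (harmonic, 1 atm) at ωB97M-V/def2-TZVP//B3LYP-D3(BJ)/def2-SVP in the gas phase. And if the low modes are handled differently? The figure becomes a barrier of 33.3 kcal/mol above the separated molecules, in free energy (low modes after Grimme, 1 atm) at ωB97M-V/def2-TZVP//B3LYP-D3(BJ)/def2-SVP in the gas phase. Which standard state is meant also needs asking. The harmonic treatment then comes to a barrier of 30.6 kcal/mol above the separated molecules, in free energy (harmonic, 1 M) at ωB97M-V/def2-TZVP//B3LYP-D3(BJ)/def2-SVP in the gas phase. The treatment of the low modes comes to a barrier of 31.4 kcal/mol above the separated molecules, in free energy (low modes after Grimme, 1 M) at ωB97M-V/def2-TZVP//B3LYP-D3(BJ)/def2-SVP in the gas phase.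

Is the separated pair the right zero? The reactant end of the path is a minimum of its own, the complex of the two partners. Counted from there, the saddle point has a barrier of 25.7 kcal/mol above the complex of the two partners, in electronic energy at ωB97M-V/def2-TZVP//B3LYP-D3(BJ)/def2-SVP in the gas phase. The free energy at that zero is a barrier of 27.6 kcal/mol above the complex of the two partners, in free energy (low modes after Grimme, 1 M) at ωB97M-V/def2-TZVP//B3LYP-D3(BJ)/def2-SVP in the gas phase. How far apart do the two zeros lie? Counted from the complex of the two partners the barrier in electronic energy at B3LYP-D3(BJ)/def2-SVP in the gas phase is 10.6 kcal/mol higher than counted from the separated molecules. The depth of the complex is no sharp number here: in a double-zeta basis close partners borrow each other's basis functions, and that lowers both the complex and the transition state by a few kcal/mol against the separated molecules.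

Where does the step lead? The step has a -103.9 kcal/mol reaction energy between the minima at the two ends of the path, in electronic energy at ωB97M-V/def2-TZVP//B3LYP-D3(BJ)/def2-SVP in the gas phase. The path shows a -101.1 kcal/mol reaction energy between the minima at the two ends of the path, in electronic energy at B3LYP-D3(BJ)/def2-SVP in the gas phase.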